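I start at the reactant end of the path, with the reaction as drawn: `C/[C:7]([CH3:5])=[C:2](\C(F)(F)F)[CH:4]=[O:1]>>C[C:7](=[CH2:5])/[C:2](C(F)(F)F)=[CH:4]\[OH:1]`. I read the left side. C2 and C7 share a double bond. C2 carries the trifluoromethyl group and C4. C4 is a carbonyl carbon, double-bonded to O1, and it bears one hydrogen. C7 carries two methyl groups, and one of them is C5, which holds H5.

Now the right side. C5 is a methylene end, double-bonded to C7. C7 and C2 are joined by a single bond. C2 and C4 share a double bond. O1 now holds the former H5 as a hydroxyl group. The trifluoromethyl group stays on C2, and the second methyl group stays on C7. Every link in the chain C5, C7, C2, C4, O1 is there on both sides. So H5 is the one atom that changes its partner, and it travels along a chain of five heavy atoms.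

I commit to the bookkeeping. H5-C5 breaks. H5-O1 forms. C5-C7 rises to a double bond. C7-C2 drops to a single bond. C2-C4 rises to a double bond. C4-O1 drops to a single bond.

The step drawn here, read from left to right, is a [1,5] sigmatropic shift of hydrogen from a methyl group, cis to the carbonyl group, to the oxygen of an enone or enal, giving a dienol.

The drawing leaves the energies open. I turn from the drawing to the calculation. The setting, unless another is named: electronic energy, B3LYP-D3(BJ)/def2-SVP, the gas phase, with a barrier measured from the minimum at the reactant end of the path. Bond orders are Wiberg bond orders in the IAO basis and charges are IAO charges.

I fix on H5. Where does it stand between C5 and O1 at the point I take up now? In the calculation, 8% of the way along the stretch of the path in which the bonds change, the electronic energy at B3LYP-D3(BJ)/def2-SVP in the gas phase lies 9.7 kcal/mol above the minimum at the reactant end of the path; H5-O1 measures 1.81 Å (bond order 0.06), H5-C5 measures 1.10 Å (0.86).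

I take the top of the path next. Where does the transition state lie? The transition state comes at 46% of the stretch of the path in which the bonds change. Early or late is judged here by the bond orders: on average the two forming and breaking bonds have come 52% of their way at the transition state (early under 40%, late over 60%), which makes it central; the place on the way, in per cent of the stretch, is a second measure. Along the path the bonds change in one stage.

How high is that top? The climb comes out as a 23.7 kcal/mol barrier in electronic energy above the minimum at the reactant end of the path at B3LYP-D3(BJ)/def2-SVP in the gas phase. Right beside it stands a 26.5 kcal/mol barrier in electronic energy above the minimum at the reactant end of the path at ωB97M-V/def2-TZVP//B3LYP-D3(BJ)/def2-SVP in the gas phase.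

How long are H5-O1 and H5-C5 at the top? On the computed path, 46% of the way along the stretch of the path in which the bonds change, the electronic energy at B3LYP-D3(BJ)/def2-SVP in the gas phase lies 23.7 kcal/mol above the minimum at the reactant end of the path; H5-O1 measures 1.27 Å (bond order 0.40), H5-C5 measures 1.37 Å (0.44).

The path goes on beyond the point at 46% of that stretch: the energy there is still 17.4 kcal/mol above the minimum at the product end of the path. The calculation arrives at a 6.3 kcal/mol reaction energy in electronic energy between the minima at the two ends of the path at B3LYP-D3(BJ)/def2-SVP in the gas phase.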